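`CCOC(=O)[C:6]1=[CH:1][S:4][C@@H:5]1C>>CCOC(=O)/[C:6]([CH:1]=[S:4])=[CH:5]\C`

`COc1ccc([C:6]2=[CH:1][S:4][C@@H:5]2C)cc1>>COc1ccc(/[C:6]([CH:1]=[S:4])=[CH:5]\C)cc1`

The two reactions drawn here belong to one class: read from left to right, each is a four-electron ring opening of a 2H-thiete.

The same core and the same bond changes run through both reactions. Each reactant is a four-membered ring holding one sulfur atom and one carbon-carbon double bond. Going round the ring, C6 is double-bonded to C1, C1 is joined to S4, S4 to C5, and C5 back to C6. C1 carries a hydrogen, while C5 is a stereocentre carrying a hydrogen and a methyl group. In both reactions S4-C5 breaks and the ring opens. In the same step, S4-C1 rises to a double bond, C6-C5 rises to a double bond, and C1-C6 drops to a single bond. The one group that is changed sits on C6. The ethoxycarbonyl member has an ethyl ester there, joined through its carbonyl carbon. The 4-methoxyphenyl member has a benzene ring there, with a methoxy group opposite the point of attachment. C6 is not an end of the bond that breaks: it is bonded to C5, so the group sits next to that bond. Each product is an open-chain thioaldehyde. Its C6 bears the group and the thioaldehyde carbon C1, and is double-bonded to C5, which holds the methyl group.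

Both media use one set of geometries, optimised in the gas phase; which barrier is the lower is said only for gaps over 1.0 kcal/mol; every barrier below is an electronic energy at B3LYP-D3(BJ)/def2-SVP; either member's barrier starts from the reactant at its lowest located minimum. In the gas phase one finds a barrier of 20.2 kcal/mol for the ethoxycarbonyl member and of 22.3 kcal/mol for the 4-methoxyphenyl member: the ethoxycarbonyl member has the lower barrier, by 2.1 kcal/mol. In a conductor-like polarizable continuum model of toluene the calculation gives 20.0 kcal/mol for the ethoxycarbonyl member and 21.8 kcal/mol for the 4-methoxyphenyl member: the two lie 1.8 kcal/mol apart, and the ethoxycarbonyl member has the lower barrier. Set against the gas phase, the conductor-like model of toluene moves the ethoxycarbonyl member's barrier by -0.2 kcal/mol and the 4-methoxyphenyl member's by -0.5 kcal/mol; the gap, the 4-methoxyphenyl member's barrier less the ethoxycarbonyl member's, goes from +2.1 kcal/mol to +1.8 kcal/mol: a move of 0.3 kcal/mol. For the 114 pairs counted in this class, which 91 reactions make up, by size, the median move is 0.6 kcal/mol for a barrier and 0.2 kcal/mol for a gap, and eight gaps of ten move by 0.5 kcal/mol or less; 72 of the pairs have a gap that is called in the gas phase: in the conductor-like model of toluene the order is kept in 69 of these, turned round in none and too close to call in 3; this pair is among those counted. As for a further pair of this class, the gap in the conductor-like model of toluene is usually found within 0.5 kcal/mol of the gap in the gas phase; the barriers themselves move at least twice as far: 0.6 kcal/mol in the median against 0.2 kcal/mol; these numbers leave aside how near the continuum model comes to the truth. This pair's gap moves by 0.3 kcal/mol, within the allowance of 0.5 kcal/mol; the ethoxycarbonyl member has the lower barrier in the gas phase and in the conductor-like model of toluene alike: the order holds.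

How often such an estimate holds was counted on some computed cases of the class; for further cases it may hold less often.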